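Two three-membered rings, one rearrangement: `C[CH:8]1C([C:4](C)(N)[CH2:2]O)[O:3]1>>C[CH:8](C1[O:3][C:4]1(C)N)[CH2:2]O`. The forecaster thought at once of an exchange of two bonds in which no fragment would ever leave. It reasoned that reactant and product would both be epoxides bearing the same groups. It concluded that the overall energy change should be small and that the transition state should be central, about midway between the two ends.

Reading the drawing as a synthetic chemist, I start with what is attached to what. In the reactant, C8 carries a methyl group and belongs to the three-membered ring with O3. C4 stands outside that ring and carries a methyl group, the amino group and C2, the carbon of the hydroxymethyl arm. In the product, C4 belongs to the ring with O3, and C2 hangs from C8. So C8-C2 forms and C4-O3 forms, while C4-C2 breaks and C8-O3 breaks. The reacting atoms make a ring of four atoms at the transition state.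

The forecaster judged that such a double migration would be costly. It reasoned that two strong bonds would be partly broken at the same moment. It also expected C2 to bridge C4 and C8 with poor orbital overlap. Some relief should come from the amino group, which was thought to feed electron density into C4 as C4-C2 loosened. Even so, a barrier above ordinary ring-opening steps was expected. At the transition state C2 should stand at roughly equal distance from C4 and C8. The forecaster reasoned that the bond to C4 would be the longer of the two because the amino-bearing C4 should give it up more readily.

Now for the energies: unless something else is named, an energy here is an electronic energy at M06-2X/def2-TZVP on geometries from B3LYP-D3(BJ)/def2-SVP in the gas phase, and a barrier is counted from the minimum at the reactant end of the path. Keeping the structures of the saddle point and of the minima on both sides as B3LYP-D3(BJ)/def2-SVP gave them, the barrier in electronic energy above the minimum at the reactant end of the path in the gas phase is 84.2 kcal/mol at B3LYP-D3(BJ)/def2-SVP, 93.7 kcal/mol at ωB97M-V/def2-TZVP and 97.1 kcal/mol at M06-2X/def2-TZVP. The blind forecast of 48.0 kcal/mol for the barrier in electronic energy above the minimum at the reactant end of the path at M06-2X/def2-TZVP//B3LYP-D3(BJ)/def2-SVP in the gas phase was 49.1 kcal/mol too low. Across the whole step the calculation has a -5.7 kcal/mol reaction energy in electronic energy between the minima at the two ends of the path at M06-2X/def2-TZVP//B3LYP-D3(BJ)/def2-SVP in the gas phase.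

The structure at the top of the climb has a single imaginary frequency of 670i cm-1. The new carbon-carbon bond ends up with a C8-C2 distance of 1.54 Å at the product end of the path, and the saddle point has a C8-C2 distance of 2.28 Å at the transition state. The forecast of 2.10 Å for C8-C2 was 0.18 Å too short. The old carbon-carbon bond begins with a C4-C2 distance of 1.55 Å at the reactant end of the path, and the saddle point has a C4-C2 distance of 2.12 Å at the transition state. The forecast of 2.15 Å for C4-C2 was 0.03 Å too long, which counts as a hit. But the guess that C4-C2 would be longer than C8-C2 at the transition state did not hold. The bond that O3 gives up begins with a C8-O3 distance of 1.43 Å at the reactant end of the path and reaches a C8-O3 distance of 2.17 Å at the transition state. The bond that O3 takes up has a C4-O3 distance of 2.48 Å and ends with a C4-O3 distance of 1.45 Å at the product end of the path.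

How far has each bond come? By bond order is meant the Wiberg bond order in the IAO basis, by charge the IAO charge, at B3LYP-D3(BJ)/def2-SVP. The two forming bonds stand at C8-C2 with a bond order of 0.34 at the transition state and C4-O3 with a bond order of 0.14. The two breaking bonds stand at C4-C2 with a bond order of 0.44 and C8-O3 with a bond order of 0.38. On the oxygen the calculation has -0.41 e on O3 at the reactant end of the path and -0.62 e on O3 at the transition state. In the motion over the top, of the stretching of the four forming and breaking bonds in the imaginary mode, C8-C2 makes up 38%. For the other new bond, of the stretching of the four forming and breaking bonds in the imaginary mode, C4-O3 makes up 3%. Bond by bond, C8-C2 has made 35% of its change in bond order at the transition state, and C4-O3 has made 14% of its change in bond order. On the breaking side, C4-C2 has made 54% of its change in bond order, and C8-O3 has made 61% of its change in bond order. On average the four forming and breaking bonds stand at 41% of their change in bond order. The blind forecast that the transition state would be central holds: the transition state is central.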